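Two paths leave from one ring and arrive at one pair of products, and a synthetic chemist starts by drawing them. The endo path begins at `CC(=O)C1=CCO[S@](=O)C1` and the exo path at `CC(=O)C1=CCO[S@@](=O)C1`; the two strings differ only in the handedness written at sulfur. These are mirror images, and the hand drawn is arbitrary: either enantiomer can take either path. With labels on the reacting atoms, the endo path reads `CC(=O)[C:8]1=[CH:5][CH2:6][O:7][S@:2](=O)[CH2:3]1>>CC(=O)[C:8]([CH:5]=[CH2:6])=[CH2:3].O=[S:2]=[O:7]`, and the exo path reads `CC(=O)[C:8]1=[CH:5][CH2:6][O:7][S@@:2](=O)[CH2:3]1>>CC(=O)[C:8]([CH:5]=[CH2:6])=[CH2:3].O=[S:2]=[O:7]`.

Walk round the drawn ring. C8 carries the acetyl group and is double-bonded to C5. C5 leads on to the methylene carbon C6, C6 to the ring oxygen O7, O7 to the sulfur S2, and S2 to the methylene carbon C3, which closes the six-membered ring back at C8. The sulfur also carries a second oxygen outside the ring.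

Now read off what has to happen. Two bonds break: C3-S2 and C6-O7. C3-C8 rises to a double bond, and so does C5-C6. C8-C5 drops to a single bond. O7-S2 rises to a double bond. The four carbons C3, C8, C5 and C6 leave as the diene `[CH2:6]=[CH:5][C:8](=[CH2:3])C(C)=O`, with the acetyl group still on C8, and the sulfur departs with both its oxygens as `O=S=O`.

The bond changes give no way to tell the paths apart, since both make the identical changes. They go by name instead: at the transition state the reacting atoms form a ring of six atoms on each path, endo on one and exo on the other. That leaves three questions for a chemist weighing the two. How far along the way does each transition state stand? How high is each barrier? Which differences, if any, go with the gap between them?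

Take the position of the transition states to begin with. By bond order is meant the Wiberg bond order in the IAO basis, at B3LYP-D3(BJ)/def2-SVP. Along the reaction path, the transition state is central in both paths.

Next come the heights. For all the energies here, barriers are counted from the reactant at its lowest located minimum; unless something else is named they are given in electronic energy, in the gas phase, at ωB97M-V/def2-TZVP//B3LYP-D3(BJ)/def2-SVP. In the calculation, from the exo path to the endo path the barrier in electronic energy above the reactant at its lowest located minimum at ωB97M-V/def2-TZVP//B3LYP-D3(BJ)/def2-SVP in the gas phase goes down by 1.7 kcal/mol, from 29.6 kcal/mol to 27.9 kcal/mol. Put as a verdict on the pair, the endo path is favoured over the exo path, of the paths computed.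

What tells the two transition states apart? Begin with the two bonds that break: does either stretch to a different degree on one path, or travel a different share of its way? In the optimised structures, the two paths are about the same in the C3-S2 distance, the C6-O7 distance, the share of its change in bond order that C3-S2 has made and the share of its change in bond order that C6-O7 has made, all at the transition state.

Then the far end of the reaction, where both paths deliver one diene and one sulfur dioxide. What energy lies between the two sides? As computed, the reaction energy in electronic energy between the separate, relaxed molecules of the two sides at ωB97M-V/def2-TZVP//B3LYP-D3(BJ)/def2-SVP in the gas phase on the exo path, 14.0 kcal/mol, and that on the endo path, 14.0 kcal/mol, are about the same.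

One check remains for anyone reading these barriers: what do they look like at the level used for the geometries? There the calculation has it that the barrier in electronic energy above the reactant at its lowest located minimum at B3LYP-D3(BJ)/def2-SVP in the gas phase on the exo path, 24.7 kcal/mol, and that on the endo path, 23.8 kcal/mol, are about the same.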